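The ester group and the isopropyl group stand at opposite ends of the reacting chain in `CO[C:9](=[O:4])[CH-:2][N+:1]#[C:7]C(C)C>>CO[c:9]1[o:4][c:7](C(C)C)[n:1][cH:2]1`. The step drawn here, read from left to right, is a ring closure of a C-acyl nitrile ylide to an oxazole. In the reactant `CO[C:9](=[O:4])[CH-:2][N+:1]#[C:7]C(C)C`, the chain runs from O4 through C9, C2 and N1 to C7. O4 is the carbonyl oxygen of the ester group, double-bonded to C9, and C9 also carries the methoxy group. C2 bears one hydrogen and the formal negative charge, and it is bonded to C9 on one side and to N1 on the other. N1 bears the formal positive charge and is joined to C7 by a triple bond. C7 carries the isopropyl group. O4 and C7 are the two ends of the chain, and the new bond joins them: C7-O4 forms. Drawn with alternating single and double bonds, the ring has C9-O4 as a single bond, C2-C9 as a double bond and C7-N1 as a double bond. New in the product `CO[c:9]1[cH:2][n:1][c:7](C(C)C)[o:4]1` is a five-membered ring of O4, C7, N1, C2 and C9; O4 now bears C7 and C9, and neither N1 nor C2 bears a formal charge. In the steps of this class one molecule passes through the saddle point; either barrier is a height above the reactant at its lowest located minimum; energies, harmonic frequencies and geometries are from B3LYP-D3(BJ)/def2-SVP, the gas ideal, 1 atm, 298.15 K. The Gibbs free energy of activation is the electronic barrier plus the changes in zero-point energy and thermal enthalpy, plus the entropy term, which is minus the temperature times the change in entropy. For this step the calculation gives 7.1 kcal/mol in electronic energy and 8.0 kcal/mol in free energy: its correction is +0.9 kcal/mol. By itself the entropy term is +1.8 kcal/mol: on one molecule's way to the saddle point, translation and nearly all rotation stay as they were. 54 steps of the class are counted: their median correction is +0.9 kcal/mol, and four of five run from 0.0 kcal/mol to +1.6 kcal/mol; this step's correction lies inside that range. For a further step of the class: its electronic barrier plus 0.9 kcal/mol, margin 0.9 kcal/mol: enough in at least four of five counted steps. Here: 8.0 kcal/mol by the sum, 8.0 kcal/mol by the calculation: 0.0 kcal/mol apart, inside the margin.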